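Which bonds change when these two molecules react, `Br[C:9]([CH:8]=[CH2:7])=[CH2:5].CC(C)(C)[C:6](c1ccccc1)=[S:2]>>CC(C)(C)[C@@:6]1(c2ccccc2)[CH2:7][CH:8]=[C:9](Br)[CH2:5][S:2]1`, and how high is the barrier of the step?

Two bonds have to be made, C7-C6 and C5-S2, one at each end of the diene. As drawn, from left to right, this step is a hetero-Diels-Alder reaction of a diene with a thiocarbonyl compound.

Take the diene, `[CH2:7]=[CH:8][C:9](=[CH2:5])Br`, on its own. Its chain runs C5, C9, C8, C7. C5 and C7 are methylene ends, C8 carries one hydrogen, and C9 carries the bromine. Double bonds join C5 to C9 and C7 to C8, and a single bond joins C9 to C8.

The thiocarbonyl compound, `CC(C)(C)[C:6](=[S:2])c1ccccc1`, has its carbon-sulfur double bond between C6 and S2. C6 also bears a tert-butyl group and a phenyl group, and S2 bears nothing else.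

Now the bonds that are already there. C6-S2 drops to a single bond. On the diene, C7-C8 drops to a single bond, C9-C5 drops to a single bond, and C8-C9 rises to a double bond.

The product, `CC(C)(C)[C@@:6]1(c2ccccc2)[CH2:7][CH:8]=[C:9](Br)[CH2:5][S:2]1`, has a new six-membered ring that contains one sulfur atom and five carbon atoms. In it, C6 bears S2, C7, the tert-butyl group and the phenyl group, and C5 and C7 are methylene groups of the ring. The new ring double bond lies between C8 and C9, with the bromine on C9.

Measured from the separated molecules, the two barriers share one level, B3LYP-D3(BJ)/def2-SVP in the gas phase, which also gave geometries and harmonic frequencies; in this class two molecules meet at the saddle point. Vibrations keep half a quantum each even at absolute zero: the zero-point energy; its change on the way to the saddle point goes into the barrier. This step's barrier: 8.0 kcal/mol in electronic energy, 9.2 kcal/mol with zero-point energy; the correction is +1.2 kcal/mol. In the 148 steps counted for this class the median correction is +1.4 kcal/mol, four in five from +0.9 kcal/mol to +1.8 kcal/mol; this step's correction lies inside that range. With 1.4 kcal/mol added, the electronic barrier met the barrier with zero-point energy within 0.5 kcal/mol in at least four of five counted steps; the same serves for a further step of the class. This step's own sum, 9.4 kcal/mol, misses the computed 9.2 kcal/mol by 0.2 kcal/mol: inside the margin.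

How often such an estimate holds was counted on some computed cases of the class; for further cases it may hold less often.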